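Which bonds are made and lost in the step `C1CC[CH:8]=[N+:4]([O-:6])C1.C[C:7]#[C:3]CO>>C[C:7]1=[C:3](CO)[O:6][N:4]2CCCC[C@H:8]21`, and where does the step stand in its class?

As drawn, from left to right, this step is a 1,3-dipolar cycloaddition of a nitrone to an alkyne.

Two bonds have to be made, C8-C7 and O6-C3. Of the bonds drawn in the reactants, C8-N4 drops to a single bond, and C7-C3 drops from a triple to a double bond. On the left, the nitrone is a ring of six atoms: N4, C8 and four methylene groups. C8 bears one hydrogen and is double-bonded to N4. N4 carries a positive formal charge, and O6, bonded to N4 alone, carries a negative one. The alkyne has four carbons: C7 bears a methyl group and C3 bears a hydroxymethyl group. On the right stands one neutral bicyclic molecule. Its new ring of five atoms runs through C8, C7, C3, O6 and N4, and it shares the C8-N4 bond with the six-membered ring. The double bond of the new ring lies between C7 and C3, with O6 as the further ring neighbour of C3. N4 has three single bonds, to O6, to C8 and to a methylene group. C8, bearing one hydrogen, is a stereocentre, drawn as one configuration.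

By reaction energy is meant the difference between the separate, relaxed molecules of the two sides; both levels are run on one set of geometries, from B3LYP-D3(BJ)/def2-SVP; the energies are electronic, in the gas phase. This step's reaction energy reads -40.2 kcal/mol at B3LYP/def2-SVP and -48.1 kcal/mol at B3LYP-D3(BJ)/def2-SVP; the shift is -7.9 kcal/mol. Among the 416 steps counted for this class, shifts run from -8.7 kcal/mol to -5.4 kcal/mol in eight cases of ten, with a median of -6.9 kcal/mol; among those counted, this step lies inside that span. For a further step of this class, take 6.9 kcal/mol off its reaction energy at B3LYP/def2-SVP to estimate the one at B3LYP-D3(BJ)/def2-SVP, with a margin of 1.8 kcal/mol (how far the span above reaches from its median); what the margin covers is the shift's spread among the counted steps, not the error of either level. This step by the rule: -40.2 kcal/mol less 6.9 kcal/mol comes to -47.1 kcal/mol; at B3LYP-D3(BJ)/def2-SVP the calculation gives -48.1 kcal/mol; the difference, 1.0 kcal/mol, is inside the margin.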